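`C/[C:2](C1OCCO1)=[S+:1]\[O-:3].C[C:5]#[CH:8]>>C[C@:2]1(C2OCCO2)[S:1][O:3][CH:8]=[C:5]1C`

`C/[C:2](C1OCCO1)=[S+:1]\[O-:3].FC(F)(F)[C:5]#[CH:8]>>C[C@@:2]1(C2OCCO2)[S:1][O:3][CH:8]=[C:5]1C(F)(F)F`

One class holds both reactions shown: taken from left to right as drawn, either one is a 1,3-dipolar cycloaddition of a sulfine (a thiocarbonyl oxide) to an alkyne.

The two reactions differ at a single position: the group on C5 is methyl in the methyl member and trifluoromethyl in the trifluoromethyl member. The left-hand side of each reaction holds two separate molecules. One is the same sulfine in both members, with C2 doubly bonded to S1 and S1 singly bonded to O3; S1 carries a formal positive charge and O3 a formal negative charge. C2 also bears a methyl group and a dioxolanyl ring. The other molecule is an alkyne, with a triple bond C5-C8 and a hydrogen on C8. The right-hand side of each reaction is one molecule, containing a ring of five atoms: C2, S1, O3, C8 and C5. Two bonds form, C2-C5 and O3-C8, and these close the ring. No link between two atoms is lost as drawn. C2-S1 drops to a single bond, and C5-C8, triple on the left-hand side, is a double bond on the right-hand side. Both formal charges are gone. The changed group stands directly on C5 on each side: on an alkyne carbon at the left, and on the ring carbon bonded to C2 and C8 at the right.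

The reaction energies compared come from the single level B3LYP-D3(BJ)/def2-SVP, for the gas phase; the structures of reactants and products were optimised once, at B3LYP-D3(BJ)/def2-SVP, and their harmonic frequencies come from that level too; a difference of 1.0 kcal/mol or less is too close to call; above that, the lower reaction energy is the more negative or less positive one; for both members the reaction energy is taken between the separate, relaxed molecules of the two sides, right-hand side less left-hand side; free energy is meant at 298.15 K, with each molecule as an ideal gas at 1 atm; both reactions join two molecules into one; the entropy lost with the free motion of two molecules enters only the free energy, with a plus sign.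

In electronic energy the methyl member shows a reaction energy of -61.4 kcal/mol, the trifluoromethyl member one of -73.1 kcal/mol; the difference comes to 11.7 kcal/mol, and the lower value belongs to the trifluoromethyl member.

The methyl member's reaction energy in free energy amounts to -44.2 kcal/mol, the trifluoromethyl member's to -55.0 kcal/mol: the trifluoromethyl member is lower in reaction energy by 10.8 kcal/mol.

The trifluoromethyl member's reaction energy less the methyl member's equals the energy of an exchange on paper, in which the trifluoromethyl member's reaction runs forwards and the methyl member's backwards.

The methyl member's reaction energy shifts by +17.2 kcal/mol between electronic energy and free energy; the trifluoromethyl member's shifts by +18.1 kcal/mol; the difference between the two changes by 0.9 kcal/mol, from -11.7 kcal/mol to -10.8 kcal/mol.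

For this class the count runs over 566 pairs, which draw on 461 reactions: one reaction energy shifts by 17.2 kcal/mol and a pair's difference by 0.6 kcal/mol (median sizes); in eight pairs out of ten the difference changes by 1.0 kcal/mol at most; for the 435 pairs that can be ranked in electronic energy, the ranking in free energy is the same in 403, reversed in none and too close to call in 32; this pair was itself counted.

Looking ahead to the next pair of this class, the difference in free energy can be put equal to the one in electronic energy, a rule that is off by 1.0 kcal/mol or less eight times out of ten; the lower member stays the lower in 403 of 435 pairs that can be ranked; the 0.6 kcal/mol of a difference compares with 17.2 kcal/mol for a reaction energy on its own: at least double; the accuracy of the harmonic treatment is not what these counts test.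

Held against that rule, this pair's difference changes by 0.9 kcal/mol, within the rule's 1.0 kcal/mol; and the trifluoromethyl member keeps the lower reaction energy from electronic energy to free energy.

How often such an estimate holds was counted on some computed cases of the class; for further cases it may hold less often.

Oxidised sulfur needs a larger basis than def2-SVP. On the same geometries the more reliable ωB97M-V/def2-TZVP gives electronic reaction energies of -49.9 kcal/mol for the methyl member and -60.2 kcal/mol for the trifluoromethyl member.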